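I start from the drawing. The step as drawn: `COc1cccc(/[C:1]([CH:3]=[CH2:9])=[CH:2]/[CH:6]=[C:4]=O)c1>>COc1cccc([C:1]2=[CH:3][CH2:9][C:4](=O)[CH:6]=[CH:2]2)c1`. C4 is the ketene carbon, double-bonded to oxygen on one side and to C6 on the other. C6 is singly bonded to C2, and C2 is double-bonded to C1. C1 carries the aryl ring, whose methoxy group stands meta to C1. C1 also carries C3. C3 and C9 make up the vinyl group, with C9 as its methylene end. So the two atoms that meet, C4 and C9, stand at the two ends of one unsaturated chain.

Now the right-hand side. The product has a six-membered carbon ring. C4-C9 forms. C4 keeps its oxygen as a ketone carbonyl, and C9 is now a ring methylene. I go round the chain bond by bond. C3-C9 drops to a single bond. C1-C3 rises to a double bond. C2-C1 drops to a single bond. C6-C2 rises to a double bond. C4-C6 drops to a single bond.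

The step drawn here, read from left to right, is a six-electron ring closure of a dienylketene to a cyclohexa-2,4-dienone.

I have three questions. How high is the saddle point above the open chain? What happens to that number when I keep the geometries and change the level? Where does the step end?

I need the convention for the energies. Barriers are counted from the minimum at the reactant end of the path; unless something else is named they are given in electronic energy, in the gas phase, at ωB97M-V/def2-TZVP//B3LYP-D3(BJ)/def2-SVP. On that footing I write down a barrier of 10.6 kcal/mol in electronic energy above the minimum at the reactant end of the path at ωB97M-V/def2-TZVP//B3LYP-D3(BJ)/def2-SVP in the gas phase.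

Next I keep the structures and change the level. On the geometries optimised at B3LYP-D3(BJ)/def2-SVP, the saddle point's and those of the minima on both sides, the barrier in electronic energy above the minimum at the reactant end of the path in the gas phase comes to 6.8 kcal/mol at B3LYP-D3(BJ)/def2-SVP, 10.6 kcal/mol at M06-2X/6-311+G(d,p), 10.8 kcal/mol at M06-2X/def2-TZVP, 10.7 kcal/mol at ωB97X-D/def2-TZVP and 10.6 kcal/mol at ωB97M-V/def2-TZVP.

I take each one against the level that made the geometries. Set against B3LYP-D3(BJ)/def2-SVP, M06-2X/6-311+G(d,p)//B3LYP-D3(BJ)/def2-SVP raises the barrier, counted from the minimum at the reactant end of the path, by 3.8 kcal/mol, both in electronic energy in the gas phase. Next, set against B3LYP-D3(BJ)/def2-SVP, M06-2X/def2-TZVP//B3LYP-D3(BJ)/def2-SVP raises the barrier, counted from the minimum at the reactant end of the path, by 4.0 kcal/mol, both in electronic energy in the gas phase. Then, set against B3LYP-D3(BJ)/def2-SVP, ωB97X-D/def2-TZVP//B3LYP-D3(BJ)/def2-SVP raises the barrier, counted from the minimum at the reactant end of the path, by 3.9 kcal/mol, both in electronic energy in the gas phase.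

Now the end of the path. The step has a -28.5 kcal/mol reaction energy in electronic energy between the minima at the two ends of the path at B3LYP-D3(BJ)/def2-SVP in the gas phase. It also has a -29.0 kcal/mol reaction energy in electronic energy between the minima at the two ends of the path at ωB97M-V/def2-TZVP//B3LYP-D3(BJ)/def2-SVP in the gas phase.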